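On seeing `C=C(C)C` and `CC(N)=O` drawn side by side, the forecaster thought that two double bonds joining face to face into a small ring should find no easy symmetric closure. From that the forecaster reasoned that the barrier would be large and that the two new bonds would be unequal at the transition state.

What has to be known before any of this can be weighed? To begin with, what the drawings themselves say. In `C[C:5](C)=[CH2:4].C[C:9](N)=[O:1]>>C[C@@:9]1(N)[O:1][C:5](C)(C)[CH2:4]1` the methylene carbon C4 and the dimethyl-bearing C5 make up the alkene double bond, and C9, which carries a methyl and an amino group, is doubly bonded to O1. In the product `C[C:5]1(C)[CH2:4][C@:9](C)(N)[O:1]1` these four atoms make a ring of four. C9-C4 forms and O1-C5 forms. C5-C4 drops to a single bond, and C9-O1 drops to a single bond as well.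

Which of the new bonds would be tighter at the transition state? The forecaster reasoned that C4 should be the nucleophilic end of the alkene and that C5 should be the carbon best able to carry positive charge. It reasoned that C9 would be the electrophilic partner, though blunted by donation from the amino group. The forecaster pictured C4 attacking C9 with O1 closing onto C5 afterwards, so it expected a short C9-C4 contact and a much longer O1-C5 contact.

Where would the transition state lie between the two sides? The forecaster argued that the gain of two sigma bonds for two pi bonds should be offset by the cost of the small ring and of the lost amide delocalisation. The forecaster concluded that product and reactants would be roughly level, so nothing should pull the transition state toward either side, and it expected a central one.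

Now the geometry. The calculation gives lengths of 2.03 Å for C9-C4 and 1.97 Å for O1-C5 at the transition state. How much bonding do these distances carry? A convention is needed here: the charges are IAO charges and the bond orders are of Wiberg's kind, in the IAO basis, at B3LYP-D3(BJ)/def2-SVP on the data set's geometries. The calculation gives a bond order of 0.42 for C9-C4 at the transition state and a bond order of 0.33 for O1-C5. On each bond's share of its change: C9-C4 stands at 44% of its change in bond order, and O1-C5 stands at 35% of its change in bond order. The two original double bonds show a bond order of 1.22 for C5-C4 and a bond order of 1.15 for C9-O1. Is charge separated over the ring? The alkene carbons carry a charge of -0.48 e on C4 and a charge of 0.27 e on C5, and the carbonyl atoms carry a charge of -0.63 e on O1 and a charge of 0.46 e on C9.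

How high does the saddle point stand? The energies need their convention: the level is B3LYP-D3/TZVP in the gas phase and the energies are given in electronic energy, unless something else is named; a barrier is counted from the separate reactants, each as the data set optimised it on its own. The RGD1 data set reports no path followed from this saddle point at a DFT level; it assigned the saddle point to this reaction with a trained classifier; the energies, at B3LYP-D3/TZVP, are the set's own, and the bond orders and charges are ours, at B3LYP-D3(BJ)/def2-SVP on the set's geometries. The calculation gives a barrier of 56.8 kcal/mol in electronic energy at B3LYP-D3/TZVP in the gas phase (above the separate reactants, each as the data set optimised it on its own). Between the two sides it gives a 10.3 kcal/mol reaction energy in electronic energy at B3LYP-D3/TZVP in the gas phase (between the molecules of the two sides, each as the data set optimised it on its own). At this level of theory the calculation thus puts the product above the separate reactants, higher than the forecaster's guess of roughly level. For the way back it gives a 46.5 kcal/mol reverse barrier in electronic energy at B3LYP-D3/TZVP in the gas phase (above the product as the data set optimised it on its own).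

What became of each item? On the carbon-carbon contact: the blind forecast of 2.05 Å for C9-C4 at the transition state was 0.02 Å too long, which counts as a hit. On the oxygen-carbon contact: the forecast of 2.40 Å for O1-C5 was 0.43 Å too long. On the place of the saddle point: the blind forecast that the transition state would be central does not hold: the saddle point is early. On the height: the blind forecast of 47.0 kcal/mol for the barrier in electronic energy at B3LYP-D3/TZVP in the gas phase (above the separate reactants, each as the data set optimised it on its own) was 9.8 kcal/mol too low.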